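The reacting atoms form a ring of five atoms at the saddle point of this step: `C[CH:5]=[N+:3]=[N-:6].C/[CH:1]=[N:4]/c1ccc([N+](=O)[O-])cc1>>C[C@@H:5]1[N:3]=[N:6][N:4](c2ccc([N+](=O)[O-])cc2)[C@@H:1]1C`. Going round that ring, they are C5, N3, N6, N4 and C1. The step drawn here, read from left to right, is a 1,3-dipolar cycloaddition of a diazo compound to an imine.

What do the drawn structures ask of these atoms? C5 is the carbon of the diazo group and carries a methyl group, and N6 is the terminal nitrogen of that group. In the imine, C1 carries a methyl group as well, and N4 carries the nitrophenyl ring. Two bonds form, C5-C1 and N6-N4. C5-N3 drops to a single bond, and C1-N4 drops to a single bond.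

Where was the saddle point located? It was optimised at B3LYP-D3(BJ)/def2-SVP, as were the minima on both sides, and every other level below is a single point on those geometries.

Two questions stay open once the structures are read. How high is the barrier to this ring closure, and how far does that number differ from level to level? Here the level is B3LYP-D3(BJ)/def2-SVP in the gas phase, energies are told in electronic energy and a barrier is measured from the separated molecules, save where something else is named. The calculation finds a 10.3 kcal/mol barrier in electronic energy above the separated molecules at B3LYP-D3(BJ)/def2-SVP in the gas phase. For the whole step, the same level of geometry yields a -28.8 kcal/mol reaction energy in electronic energy between the separate, relaxed molecules of the two sides at B3LYP-D3(BJ)/def2-SVP in the gas phase.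

What does M06-2X/6-31G(d) give? On those geometries it yields an 11.4 kcal/mol barrier in electronic energy above the separated molecules at M06-2X/6-31G(d)//B3LYP-D3(BJ)/def2-SVP in the gas phase. For the whole step it returns a -34.2 kcal/mol reaction energy in electronic energy between the separate, relaxed molecules of the two sides at M06-2X/6-31G(d)//B3LYP-D3(BJ)/def2-SVP in the gas phase. Set against B3LYP-D3(BJ)/def2-SVP, M06-2X/6-31G(d)//B3LYP-D3(BJ)/def2-SVP raises the barrier, counted from the separated molecules, by 1.1 kcal/mol; both barriers are in electronic energy in the gas phase.

And what of ωB97X-D/6-311+G(d,p)? On the same geometries it comes to a 13.2 kcal/mol barrier in electronic energy above the separated molecules at ωB97X-D/6-311+G(d,p)//B3LYP-D3(BJ)/def2-SVP in the gas phase. The two sides of the reaction are separated by a -31.7 kcal/mol reaction energy in electronic energy between the separate, relaxed molecules of the two sides at ωB97X-D/6-311+G(d,p)//B3LYP-D3(BJ)/def2-SVP in the gas phase. Set against B3LYP-D3(BJ)/def2-SVP, ωB97X-D/6-311+G(d,p)//B3LYP-D3(BJ)/def2-SVP raises the barrier, counted from the separated molecules, by 2.9 kcal/mol; both barriers are in electronic energy in the gas phase.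

One level remains: what does ωB97M-V/def2-TZVP give? Here the saddle point stands at a 14.1 kcal/mol barrier in electronic energy above the separated molecules at ωB97M-V/def2-TZVP//B3LYP-D3(BJ)/def2-SVP in the gas phase. The two sides of the reaction are separated by a -30.6 kcal/mol reaction energy in electronic energy between the separate, relaxed molecules of the two sides at ωB97M-V/def2-TZVP//B3LYP-D3(BJ)/def2-SVP in the gas phase. Set against B3LYP-D3(BJ)/def2-SVP, ωB97M-V/def2-TZVP//B3LYP-D3(BJ)/def2-SVP raises the barrier, counted from the separated molecules, by 3.8 kcal/mol; both barriers are in electronic energy in the gas phase.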